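In `C[C:8]#[N+:6][N-:10][C:4](F)=[C:2](C)[CH3:1]>>C/[CH:8]=[N:6]/[N:10]=[C:4](/F)[C:2](C)=[CH2:1]`, one bond has to form, H1-C8, and one has to break, H1-C1. The step drawn here, read from left to right, is a [1,6] shift of hydrogen from a methyl group, cis to the dipole on the far carbon of the vinyl group, to the nitrile carbon of an N-vinyl nitrile imine, giving an azine. This shift is one of two rival steps of this nitrile imine, and this calculation does not show it to beat the other, ring closure to a 4H-pyrazole; with fluorine on its inner carbon the product has an azine's skeleton, but strictly it is a hydrazonoyl fluoride.

Take the drawing atom by atom. H1 starts on C1, a methyl carbon attached to C2, and C2 carries a second methyl group. C2 is double-bonded to C4, which bears the fluorine and is joined to N10. N10 has the formal negative charge and N6 the formal positive charge, and N6 is triply bonded to C8, which bears the remaining methyl group. In the product, the former H1 sits on C8. The drawing also rewrites the chain between the two ends: C1-C2 rises to a double bond, C4-N10 rises to a double bond, C2-C4 drops to a single bond, and N6-C8 is drawn double.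

Several things need settling, and none of them can be read from the drawing. What are the lengths of the two bonds to H1 at the ends of the path? The path starts with H1-C1 at 1.11 Å at the reactant end of the path and ends with H1-C8 at 1.10 Å at the product end of the path. Where does H1 stand at the saddle point? The optimised structure has 1.40 Å for H1-C8 and 1.32 Å for H1-C1 at the transition state.

How far has each bond really come? A length alone leaves that open, and a second measure is needed. For this measure, bond orders are Wiberg bond orders in the IAO basis and charges are IAO charges, at B3LYP-D3(BJ)/def2-SVP. H1-C8 stands at 43% of its change in bond order at the transition state, and H1-C1 stands at 45% of its change in bond order. Does either bond have the edge? H1-C1 and H1-C8 are about equally far along at the transition state, with a synchronicity of 0.98 at the transition state. Where does that put the saddle point on the path? This is a central transition state, and the path runs in one stage.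

What has the chain done by then? The calculation finds a bond order of 1.26 for C1-C2 at the transition state and a bond order of 1.35 for C4-N10. The same structure has a bond order of 1.42 for C2-C4, a bond order of 1.31 for N6-N10 and a bond order of 2.00 for N6-C8.

Does H1 change its charge in transit? The computed values are a charge of 0.12 e on H1 at the reactant end of the path and a charge of 0.12 e on H1 at the transition state.

Only the energies remain open, and they need a convention: the level is ωB97M-V/def2-TZVP//B3LYP-D3(BJ)/def2-SVP in the gas phase, the energies are given in electronic energy and a barrier is counted from the reactant at its lowest located minimum, unless something else is named. How high is the climb? The step has a barrier that comes to 26.0 kcal/mol in electronic energy above the reactant at its lowest located minimum at ωB97M-V/def2-TZVP//B3LYP-D3(BJ)/def2-SVP in the gas phase. And where does it end? The path closes with a -28.4 kcal/mol reaction energy in electronic energy between the reactant and the product, each at its lowest located minimum at ωB97M-V/def2-TZVP//B3LYP-D3(BJ)/def2-SVP in the gas phase.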